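Exam question: for `O=[C:5]=[C:7](F)F.FC[C:6]#[CH:3]>>O=[C:5]1[C:7](F)(F)[C:6](CF)=[CH:3]1`, which bonds change, in what sequence, which partner gives electrons, what does it cost to bend each partner into shape, and how high is the barrier?

The frontier orbital energies open the answer, and partner A is `O=[C:5]=[C:7](F)F`, which bears C5 and C7, and partner B is `[CH:3]#[C:6]CF`, which bears C3 and C6. Partner A has the HOMO of partner A at -6.6 eV at B3LYP-D3(BJ)/def2-SVP and the LUMO of partner A at -2.8 eV at B3LYP-D3(BJ)/def2-SVP. Partner B has the HOMO of partner B at -7.8 eV at B3LYP-D3(BJ)/def2-SVP and the LUMO of partner B at 0.1 eV at B3LYP-D3(BJ)/def2-SVP. Two pairings of these orbitals can be drawn across the reacting pair, and the gap from the HOMO of partner B to the LUMO of partner A at B3LYP-D3(BJ)/def2-SVP, 5.0 eV, is smaller than the gap from the HOMO of partner A to the LUMO of partner B at B3LYP-D3(BJ)/def2-SVP, 6.7 eV.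

Now the structures. As drawn, from left to right, this step is a [2+2] cycloaddition of a ketene with an alkyne to a cyclobutenone. In partner A, C5 carries the oxygen and is doubly bonded to C7, which bears two fluorine atoms. In partner B, C3 is the alkyne carbon with the hydrogen, and C6 is the alkyne carbon with the fluoromethyl group. Two bonds form, C7-C6 and C5-C3. C7-C5 drops to a single bond, and C3-C6 drops to a double bond. The product `O=C1C=C(CF)C1(F)F` holds a four-membered ring.

Do the two new bonds grow in step, or does one of them go first? The charges are IAO charges and the bond orders are of Wiberg's kind, in the IAO basis, at B3LYP-D3(BJ)/def2-SVP. The saddle point has C7-C6 at 2.78 Å and C5-C3 at 1.94 Å at the transition state. For comparison, the finished ring has C7-C6 at 1.52 Å at the product end of the path and C5-C3 at 1.50 Å. The bond order of C5-C3 at the transition state, 0.37, is larger than that of C7-C6, 0.09. In terms of progress, C7-C6 has covered 10% of the way to its product bond order at the transition state, and C5-C3 has covered 37% of the way to its product bond order. Along the path C5-C3 changes before C7-C6. The path runs in two stages through a single transition state, with no minimum between them.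

Where between reactants and product does the saddle point lie? The two forming bonds have made 23% of their change in bond order on average at the transition state, and this is an early transition state.

Which partner gives electrons on the way there? Partner B has given up 0.19 e of charge at the transition state, and partner A has taken up 0.19 e of charge at the transition state.

The remaining questions concern energies, and unless something else is named, barriers are counted from the separated molecules and given in electronic energy with zero-point energy, in the gas phase, at ωB97M-V/def2-TZVP//B3LYP-D3(BJ)/def2-SVP. What does it cost to bend each partner into its shape at the saddle point? The electronic distortion energy of partner B at B3LYP-D3(BJ)/def2-SVP in the gas phase, 3.5 kcal/mol, is smaller than that of partner A, 14.1 kcal/mol.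

How high is the barrier? The calculation gives a barrier of 10.6 kcal/mol in electronic energy with zero-point energy above the separated molecules at ωB97M-V/def2-TZVP//B3LYP-D3(BJ)/def2-SVP in the gas phase.

Where does the step end? The ring closure comes out at a reaction energy that comes to -70.3 kcal/mol in electronic energy with zero-point energy between the separate, relaxed molecules of the two sides at ωB97M-V/def2-TZVP//B3LYP-D3(BJ)/def2-SVP in the gas phase.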